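The bonds to make and break stand in `C[C:7]#[N+:4][C-:5](CC#N)[CH:2]=[C:9](C)[CH3:6]>>C/[CH:7]=[N:4]/[C:5](CC#N)=[CH:2]\[C:9](C)=[CH2:6]`: H6-C7 forms and H6-C6 breaks. As drawn, from left to right, this step is a [1,6] shift of hydrogen from a methyl group, cis to the dipole on the far carbon of the vinyl group, to the nitrile carbon of a C-vinyl nitrile ylide, giving a 2-azatriene. Let us read the rest off the drawing. H6 leaves C6, a methyl carbon on C9, and arrives on C7, the nitrile carbon. Around it the chain reorganises: C6-C9 rises to a double bond, C9-C2 drops to a single bond, C2-C5 rises to a double bond, and N4-C7 drops from a triple to a double bond.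

Now we have three questions on the board. How high is the saddle point that carries H6 across? Where does the product lie against the reactant? And how far do these numbers differ from level to level?

We optimise the saddle point and the minima on both sides at B3LYP-D3(BJ)/def2-SVP, and every other level we take up is a single point on those geometries. For the energies, unless something else is named, an energy here is an electronic energy at B3LYP-D3(BJ)/def2-SVP in the gas phase and a barrier is counted from the reactant at its lowest located minimum. H6 crosses from C6 to C7 over a barrier that comes to 11.0 kcal/mol above the reactant at its lowest located minimum, in electronic energy at B3LYP-D3(BJ)/def2-SVP in the gas phase. The two ends of the step are separated by a reaction energy of -22.4 kcal/mol between the reactant and the product, each at its lowest located minimum, in electronic energy at B3LYP-D3(BJ)/def2-SVP in the gas phase.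

We keep the functional of that level and change the basis set, which brings us to B3LYP-D3(BJ)/def2-TZVP. The calculation now has a barrier that comes to 12.2 kcal/mol above the reactant at its lowest located minimum, in electronic energy at B3LYP-D3(BJ)/def2-TZVP//B3LYP-D3(BJ)/def2-SVP in the gas phase. For the two ends we write down a reaction energy of -24.0 kcal/mol between the reactant and the product, each at its lowest located minimum, in electronic energy at B3LYP-D3(BJ)/def2-TZVP//B3LYP-D3(BJ)/def2-SVP in the gas phase. From B3LYP-D3(BJ)/def2-SVP to B3LYP-D3(BJ)/def2-TZVP//B3LYP-D3(BJ)/def2-SVP the barrier, counted from the reactant at its lowest located minimum, rises by 1.2 kcal/mol; both barriers are in electronic energy in the gas phase.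

Next on the board is B3LYP/6-31G(d), where the functional's name and the basis set both differ. The step here has a barrier that comes to 12.2 kcal/mol above the reactant at its lowest located minimum, in electronic energy at B3LYP/6-31G(d)//B3LYP-D3(BJ)/def2-SVP in the gas phase. Its two ends show a reaction energy of -22.7 kcal/mol between the reactant and the product, each at its lowest located minimum, in electronic energy at B3LYP/6-31G(d)//B3LYP-D3(BJ)/def2-SVP in the gas phase. From B3LYP-D3(BJ)/def2-SVP to B3LYP/6-31G(d)//B3LYP-D3(BJ)/def2-SVP the barrier, counted from the reactant at its lowest located minimum, rises by 1.2 kcal/mol; both barriers are in electronic energy in the gas phase.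

We turn to another functional, at ωB97X-D/def2-SVP, whose basis set is the one the geometries were optimised with. Here we write a barrier that comes to 11.9 kcal/mol above the reactant at its lowest located minimum, in electronic energy at ωB97X-D/def2-SVP//B3LYP-D3(BJ)/def2-SVP in the gas phase. Beside it goes a reaction energy of -24.4 kcal/mol between the reactant and the product, each at its lowest located minimum, in electronic energy at ωB97X-D/def2-SVP//B3LYP-D3(BJ)/def2-SVP in the gas phase. From B3LYP-D3(BJ)/def2-SVP to ωB97X-D/def2-SVP//B3LYP-D3(BJ)/def2-SVP the barrier, counted from the reactant at its lowest located minimum, moves by 0.9 kcal/mol: the two values count as about the same; both barriers are in electronic energy in the gas phase.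

Then ωB97X-D/6-311+G(d,p) keeps that functional and changes the basis set. The calculation has a barrier that comes to 12.8 kcal/mol above the reactant at its lowest located minimum, in electronic energy at ωB97X-D/6-311+G(d,p)//B3LYP-D3(BJ)/def2-SVP in the gas phase. The two ends stand at a reaction energy of -26.4 kcal/mol between the reactant and the product, each at its lowest located minimum, in electronic energy at ωB97X-D/6-311+G(d,p)//B3LYP-D3(BJ)/def2-SVP in the gas phase. From B3LYP-D3(BJ)/def2-SVP to ωB97X-D/6-311+G(d,p)//B3LYP-D3(BJ)/def2-SVP the barrier, counted from the reactant at its lowest located minimum, rises by 1.8 kcal/mol; both barriers are in electronic energy in the gas phase.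

The last entry on the board brings a further functional. The saddle point now comes with a barrier that comes to 13.7 kcal/mol above the reactant at its lowest located minimum, in electronic energy at ωB97M-V/def2-TZVP//B3LYP-D3(BJ)/def2-SVP in the gas phase. For the two ends we note a reaction energy of -28.2 kcal/mol between the reactant and the product, each at its lowest located minimum, in electronic energy at ωB97M-V/def2-TZVP//B3LYP-D3(BJ)/def2-SVP in the gas phase. From B3LYP-D3(BJ)/def2-SVP to ωB97M-V/def2-TZVP//B3LYP-D3(BJ)/def2-SVP the barrier, counted from the reactant at its lowest located minimum, rises by 2.7 kcal/mol; both barriers are in electronic energy in the gas phase.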